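`[CH2:1]=[N+:4]=[N-:9].CC(C)(C)O[CH:3]=[C:7](C)C>>CC(C)(C)O[C@H:3]1[N:9]=[N:4][CH2:1][C:7]1(C)C`

`[CH2:1]=[N+:4]=[N-:9].C[C:7](C)=[CH:3]C1CCCC1>>C[C:7]1(C)[CH2:1][N:4]=[N:9][C@@H:3]1C1CCCC1`

Each of the two reactions drawn here, read from left to right, is a 1,3-dipolar cycloaddition of a diazo compound to an alkene.

Both the tert-butoxy member and the cyclopentyl member start from diazomethane, a three-atom chain with the carbon C1 at one end, the positively charged N4 in the middle and the negatively charged N9 at the other end. Both also share the same alkene core: a double bond C7-C3, with two methyl groups on C7 and one hydrogen on C3. In each reaction two bonds form, C1-C7 and N9-C3, and these join the ends of the chain to the two alkene carbons. C1-N4 drops to a single bond, and C7-C3 drops to a single bond. The one group that is changed stands directly on C3, an atom that gains a bond: the tert-butoxy member has a tert-butyl group joined to C3 through an oxygen atom, and the cyclopentyl member has a saturated five-membered carbon ring joined to C3 through one of its ring carbons. Each product is a five-membered ring of C3, N9, N4, C1 and C7, with a nitrogen-nitrogen double bond between N4 and N9. In that ring C1 is a methylene group between N4 and C7, C7 is a quaternary carbon, and C3 is a stereocentre carrying the changed group.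

Each structure is the one optimised at B3LYP-D3(BJ)/def2-SVP, whatever the level of its energy; the numbers compared are electronic energies in the gas phase; gaps of 1.0 kcal/mol or less are left uncalled; either member's barrier starts from the separated molecules. The tert-butoxy member comes to a barrier of 17.5 kcal/mol at B3LYP-D3(BJ)/def2-SVP, the cyclopentyl member to one of 16.5 kcal/mol: 1.0 kcal/mol apart, and so too close to call. At ωB97M-V/def2-TZVP one finds a barrier of 21.6 kcal/mol for the tert-butoxy member and of 20.4 kcal/mol for the cyclopentyl member; the gap is 1.2 kcal/mol, and the lower barrier is the cyclopentyl member's. From B3LYP-D3(BJ)/def2-SVP to ωB97M-V/def2-TZVP the tert-butoxy member's barrier moves by +4.1 kcal/mol and the cyclopentyl member's by +3.9 kcal/mol; taken as the cyclopentyl member's barrier less the tert-butoxy member's, the gap is -1.0 kcal/mol at B3LYP-D3(BJ)/def2-SVP and -1.2 kcal/mol at ωB97M-V/def2-TZVP, a move of 0.2 kcal/mol. Over 144 counted pairs, made of 164 reactions of this class, a gap moves by 0.4 kcal/mol in the median where a barrier moves by 3.6 kcal/mol (sizes alone), and by 0.7 kcal/mol or less in eight pairs of ten; taken over the 120 pairs whose gap is called at B3LYP-D3(BJ)/def2-SVP: the same order at ωB97M-V/def2-TZVP in 115, the other order in none, too close to call in 5; the class's count takes in this pair too. For a further pair of this class, what the gap is at B3LYP-D3(BJ)/def2-SVP serves as the estimate at ωB97M-V/def2-TZVP, and eight of ten stay within 0.7 kcal/mol of that; a barrier by itself moves by 3.6 kcal/mol in the median, at least twice as far as a gap (0.4 kcal/mol); what is counted is what the change of level does to a pair's gap, not the error of either level. With 0.2 kcal/mol, the move of this pair's gap lies within the allowance of 0.7 kcal/mol; and an order that cannot be called at B3LYP-D3(BJ)/def2-SVP is called at ωB97M-V/def2-TZVP: the lower barrier is the cyclopentyl member's.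

How often such an estimate holds was counted on some computed cases of the class; for further cases it may hold less often.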